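What number is the barrier of the step `C[C:9]1=[C:3](C)[C@H:8](CC#N)[C:2]1=O>>C[C:9](/[C:3](C)=[CH:8]/CC#N)=[C:2]=O`, and how does that number depend on the starting point of the count and on the level of theory?

C2-C8 breaks. C9-C3 drops to a single bond, C3-C8 rises to a double bond, and C2-C9 rises to a double bond. The reactant holds a four-membered ring. Its atoms run C2, C8, C3, C9 and back to C2. C2 carries the carbonyl oxygen, C8 carries a hydrogen and the cyanomethyl chain, and C3 and C9 each carry a methyl group. The product has no ring. In it, C2 has two double bonds, one to that oxygen and one to C9. The stereocentre at C8 is gone, and the drawing fixes the arrangement around the new double bond between C3 and C8.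

As drawn, from left to right, this step is an electrocyclic ring opening of a cyclobutenone to a vinylketene.

How high does the saddle point stand? From which minimum is that height counted? How far apart do the values lie when the same geometries are taken to other levels? And where does the step end in energy?

Every height is a difference between two energies, and a convention comes before any number: unless something else is named, barriers are counted from the reactant at its lowest located minimum and given in electronic energy, in the gas phase, at ωB97M-V/def2-TZVP//B3LYP-D3(BJ)/def2-SVP. On that convention the step has a 30.9 kcal/mol barrier at ωB97M-V/def2-TZVP//B3LYP-D3(BJ)/def2-SVP in the gas phase, in electronic energy, above the reactant at its lowest located minimum.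

The starting point comes next. A barrier is a difference between two points, and the bottom point has to be named. The path through the saddle point runs down to a minimum at its reactant end, and that minimum is a starting point of its own. On this second count the calculation finds a 30.9 kcal/mol barrier at ωB97M-V/def2-TZVP//B3LYP-D3(BJ)/def2-SVP in the gas phase, in electronic energy, above the minimum at the reactant end of the path.

The level of theory is the other thing that can change. Here the structures stay as they are: the saddle point and the two minima keep their geometries, and a new energy is worked out on each. Side by side, the barrier in electronic energy above the reactant at its lowest located minimum in the gas phase, always with the saddle point and the minima on both sides as optimised at B3LYP-D3(BJ)/def2-SVP, comes to 27.8 kcal/mol at B3LYP-D3(BJ)/def2-SVP, 30.3 kcal/mol at M06-2X/6-311+G(d,p), 31.0 kcal/mol at PBE0-D3(BJ)/def2-SVP, 33.0 kcal/mol at ωB97X-D/def2-SVP and 30.9 kcal/mol at ωB97M-V/def2-TZVP.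

Each of these values can also be read as a difference from the level that supplied the geometries. With B3LYP-D3(BJ)/def2-SVP as the reference, M06-2X/6-311+G(d,p)//B3LYP-D3(BJ)/def2-SVP gives a barrier, counted from the reactant at its lowest located minimum, that is 2.5 kcal/mol higher, in electronic energy in the gas phase. In the same way, with B3LYP-D3(BJ)/def2-SVP as the reference, PBE0-D3(BJ)/def2-SVP//B3LYP-D3(BJ)/def2-SVP gives a barrier, counted from the reactant at its lowest located minimum, that is 3.2 kcal/mol higher, in electronic energy in the gas phase. Likewise, with B3LYP-D3(BJ)/def2-SVP as the reference, ωB97X-D/def2-SVP//B3LYP-D3(BJ)/def2-SVP gives a barrier, counted from the reactant at its lowest located minimum, that is 5.2 kcal/mol higher, in electronic energy in the gas phase.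

The end of the path remains: the open chain of `CC(=C=O)/C(C)=C/CC#N`. The step has an 8.2 kcal/mol reaction energy at B3LYP-D3(BJ)/def2-SVP in the gas phase, in electronic energy, between the minima at the two ends of the path. The path shows a 9.5 kcal/mol reaction energy at ωB97M-V/def2-TZVP//B3LYP-D3(BJ)/def2-SVP in the gas phase, in electronic energy, between the minima at the two ends of the path.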